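`CS[C:5](=[S:3])[O:9][c:2]1ccccc1-c1ccc(Br)cc1>>CS[C:5]([S:3][c:2]1ccccc1-c1ccc(Br)cc1)=[O:9]`

`CS[C:5](=[S:3])[O:9][c:2]1ccccc1OC(C)=O>>CS[C:5]([S:3][c:2]1ccccc1OC(C)=O)=[O:9]`

As drawn, from left to right, either reaction is a 1,3 shift of an aryl group from oxygen to sulfur in O-aryl thiono compounds.

The single change between the two structures is the group on the ring carbon next to C2: the 4-bromophenyl member carries a 4-bromophenyl group there, the acetoxy member an acetoxy group. In the 4-bromophenyl member this group is a second benzene ring, joined by a carbon-carbon bond and bearing bromine at its para position. In the acetoxy member it is an ester oxygen on the ring, itself bonded to the carbonyl carbon of an acetyl unit. C2 is an atom that gains one bond and loses another, so the changed group stands next to a reacting atom and on none of the labelled atoms. The remaining framework is common to both. Each reactant has a benzene ring whose carbon C2 is bonded to O9; O9 is bonded in turn to the central carbon C5, which bears a double bond to S3 and a methylthio group. In both reactions the C2-S3 bond forms and the C2-O9 bond breaks. C5-S3 drops to a single bond and O9-C5 rises to a double bond. Each product is a carbonyl compound: C5 carries O9 as its carbonyl oxygen, the methylthio group and S3, and S3 links C5 to the ring.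

The barriers are given at B3LYP-D3(BJ)/def2-SVP, in the gas phase, all of them; the geometries come from B3LYP-D3(BJ)/def2-SVP for both kinds of energy, the harmonic frequencies from the same level; gaps of 1.0 kcal/mol or less are left uncalled; the two barriers have the same kind of zero: the reactant at its lowest located minimum; the free energies are for 298.15 K, each molecule taken as an ideal gas at 1 atm.

In electronic energy, the 4-bromophenyl member has a barrier of 40.8 kcal/mol and the acetoxy member one of 42.7 kcal/mol: the two lie 1.9 kcal/mol apart, and the 4-bromophenyl member has the lower barrier.

In free energy the calculation gives 39.4 kcal/mol for the 4-bromophenyl member and 40.8 kcal/mol for the acetoxy member; between the two lies a gap of 1.4 kcal/mol, the 4-bromophenyl member being the lower.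

With the change of the kind of energy the 4-bromophenyl member's barrier moves by -1.4 kcal/mol and the acetoxy member's by -1.9 kcal/mol; the acetoxy member's barrier less the 4-bromophenyl member's makes a gap of +1.9 kcal/mol before the change and of +1.4 kcal/mol after, a move of 0.5 kcal/mol.

Among 160 counted pairs that 145 reactions of the class form, the same change of the kind of energy moves a barrier by 1.4 kcal/mol in the median and a pair's gap by 0.3 kcal/mol, sizes without sign; eight of ten gaps move by 0.5 kcal/mol or less; where the gap is called in electronic energy, in 41 pairs, the order holds in free energy in 29, turns in none and is too close to call in 12; the class's count takes in this pair too.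

Where a further pair of the class comes in, the gap in electronic energy stands for the gap in free energy, give or take 0.5 kcal/mol in eight cases of ten; a barrier by itself moves by 1.4 kcal/mol in the median, at least twice as far as a gap (0.3 kcal/mol); what is counted is what the change of the kind of energy does to a pair's gap, not the error of the harmonic treatment.

This pair's own move of the gap, 0.5 kcal/mol, lies within the 0.5 kcal/mol that covers eight cases of ten; the 4-bromophenyl member has the lower barrier in electronic energy and in free energy alike: the order holds.

How often such an estimate holds was counted on some computed cases of the class; for further cases it may hold less often.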